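`[CH2:8]=[N+:9]=[N-:4].COc1ccc(N=[C:3]=[S:6])cc1`

The ring to watch holds five atoms, C8, N9, N4, S6 and C3, in `[CH2:8]=[N+:9]=[N-:4].COc1ccc(N=[C:3]=[S:6])cc1>>COc1ccc(/N=[C:3]2/[CH2:8][N:9]=[N:4][S:6]2)cc1`. As drawn, from left to right, this step is a 1,3-dipolar cycloaddition of a diazo compound to an isothiocyanate. Partner A is `[CH2:8]=[N+:9]=[N-:4]`, which bears N4, C8 and N9, and partner B is `COc1ccc(N=[C:3]=[S:6])cc1`, which bears C3 and S6. Reading the drawing: two bonds form, C8-C3 and N4-S6. C8-N9 drops to a single bond, and C3-S6 drops to a single bond too, leaving C3 double-bonded to the nitrogen that carries the methoxyphenyl ring. C8 is a methylene end with two hydrogens. The methoxy group sits para on the aryl ring, outside the five atoms.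

Open questions for myself: do both new bonds grow at the same pace? Which partner gives electrons? What does it cost to bend each one into shape? How high is the barrier, and where does the step end?

Start with geometry. The optimised saddle point has lengths of 2.03 Å for C8-C3 and 2.93 Å for N4-S6 at the transition state. For scale, the finished ring has a C8-C3 distance of 1.52 Å at the product end of the path and an N4-S6 distance of 1.86 Å.

Bookkeeping: the charges are IAO charges and the bond orders are of Wiberg's kind, in the IAO basis, at B3LYP-D3(BJ)/def2-SVP. How far has each new bond come? The saddle point carries a C8-C3 bond order of 0.43 at the transition state and an N4-S6 bond order of 0.14. C8-C3 has made 44% of its change in bond order, and N4-S6 has made 16% of its change in bond order. Along the path N4-S6 lags behind C8-C3. This is an early transition state, and the path has a single stage.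

Now the electrons. Partner A has given up 0.32 e of charge at the transition state, and partner B has taken up 0.32 e of charge at the transition state.

For the energies, one convention: the setting, unless another is named: electronic energy, ωB97M-V/def2-TZVP//B3LYP-D3(BJ)/def2-SVP, the gas phase, with a barrier measured from the complex of the two partners. On bending, the electronic distortion energy of partner A at B3LYP-D3(BJ)/def2-SVP in the gas phase, 9.0 kcal/mol, is smaller than that of partner B, 19.4 kcal/mol. Next comes an electronic interaction energy of -14.7 kcal/mol between the two distorted partners at the transition state at B3LYP-D3(BJ)/def2-SVP in the gas phase. The climb itself comes out as a barrier of 18.4 kcal/mol in electronic energy above the complex of the two partners at ωB97M-V/def2-TZVP//B3LYP-D3(BJ)/def2-SVP in the gas phase. The computed step ends with a -13.3 kcal/mol reaction energy in electronic energy between the minima at the two ends of the path at ωB97M-V/def2-TZVP//B3LYP-D3(BJ)/def2-SVP in the gas phase.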